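`[CH:3]1=[CH:6][CH2:8][S:4][CH:1]=[CH:2]1>>[CH:3](/[CH:6]=[CH2:8])=[CH:2]/[CH:1]=[S:4]`

`C[Si](C)(C)O[C:3]1=[CH:6][CH2:8][S:4][CH:1]=[CH:2]1>>C[Si](C)(C)O/[C:3]([CH:6]=[CH2:8])=[CH:2]/[CH:1]=[S:4]`

Read from left to right, both reactions drawn here are of one class: each is a six-electron ring opening of a 2H-thiopyran, in which the bond from sulfur to the saturated ring carbon breaks, to an open-chain thiocarbonyl compound with a cis middle double bond.

What stays the same in the hydrogen member and the trimethylsiloxy member is the ring and every change of bonding within it. Each reactant is a six-membered ring of five carbons and one sulfur. In that ring S4 is bonded to C1 and to the methylene carbon C8, and the double bonds are C2-C1 and C6-C3. One bond breaks, S4-C8, and no new bond forms between atoms that were apart. In the same step S4-C1, C8-C6 and C3-C2 each rise to a double bond. C6-C3 and C2-C1 each drop to a single bond. The one group that differs stands on C3: the hydrogen member has a hydrogen there, and the trimethylsiloxy member has a trimethylsiloxy group, attached through its oxygen. C3 is bonded to neither end of S4-C8: C6 stands between it and C8, and C2 and C1 stand between it and S4. Each product is an open chain running from the methylene end C8 through C6, C3, C2 and C1 to the thiocarbonyl sulfur S4, and the group on C3 remains in place.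

Gaps of 1.0 kcal/mol or less are left uncalled; the zero of both barriers is the reactant at its lowest located minimum; every barrier below is computed at B3LYP-D3(BJ)/def2-SVP in the gas phase; the geometries come from B3LYP-D3(BJ)/def2-SVP for both kinds of energy, the harmonic frequencies from the same level; the free energies are for 298.15 K, each molecule taken as an ideal gas at 1 atm.

In electronic energy the calculation gives 24.1 kcal/mol for the hydrogen member and 18.9 kcal/mol for the trimethylsiloxy member; the gap is 5.2 kcal/mol, and the lower barrier is the trimethylsiloxy member's.

The hydrogen member's barrier stands at 22.7 kcal/mol and the trimethylsiloxy member's at 18.2 kcal/mol in free energy: the trimethylsiloxy member has the lower barrier, by 4.5 kcal/mol.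

Going from electronic energy to free energy, the barrier of the hydrogen member moves by -1.4 kcal/mol, that of the trimethylsiloxy member by -0.7 kcal/mol: the gap (the trimethylsiloxy member's barrier less the hydrogen member's) goes from -5.2 kcal/mol to -4.5 kcal/mol and so moves by 0.7 kcal/mol.

Over 263 counted pairs, made of 242 reactions of this class, the same change of the kind of energy moves a barrier by 1.6 kcal/mol in the median and a pair's gap by 0.2 kcal/mol, sizes without sign; eight of ten gaps move by 0.7 kcal/mol or less; among the 160 pairs with a called gap in electronic energy the order is the same in free energy for 150, the other way round for none and too close to call for 10; this pair is one of those counted.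

For a further pair of this class, carry the gap over from electronic energy to free energy unchanged and allow 0.7 kcal/mol, which covers eight cases of ten; against a gap's 0.2 kcal/mol, a barrier's own median move is 1.6 kcal/mol: twice as much or more; how true the harmonic treatment is lies outside these numbers.

For this pair the gap's move is 0.7 kcal/mol: within the 0.7 kcal/mol that covers eight cases of ten; the trimethylsiloxy member has the lower barrier in electronic energy and in free energy alike: the order holds.

How often such an estimate holds was counted on some computed cases of the class; for further cases it may hold less often.

Outside that comparison, on the same geometries, the more reliable ωB97M-V/def2-TZVP gives electronic barriers of 31.9 kcal/mol for the hydrogen member and 27.2 kcal/mol for the trimethylsiloxy member.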